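How does the ring opening `CCO[C:6]1=[CH:4][CH:8]=[CH:1][C:2](C)(C)[S:3]1>>CCO[C:6](/[CH:4]=[CH:8]\[CH:1]=[C:2](C)C)=[S:3]` respond when the ethoxy group on C6 gives way to a propanoyl group? The two reactants are `CCO[C:6]1=[CH:4][CH:8]=[CH:1][C:2](C)(C)[S:3]1` and `CCC(=O)[C:6]1=[CH:4][CH:8]=[CH:1][C:2](C)(C)[S:3]1`. Read off the drawing, each holds a six-membered ring of S3, C2, C1, C8, C4 and C6, with two methyl groups on C2 and the varied group on C6. One bond breaks, S3-C2, and none forms. The rest of the change runs through the ring: S3-C6 rises to a double bond, C2-C1 rises to a double bond, C8-C4 rises to a double bond, while C1-C8 and C4-C6 drop to single bonds. The product is an open chain, with sulfur doubly bonded to C6 at one end and the two methyl groups on C2 at the other. The varied group stands on neither end of S3-C2: it sits on C6, the neighbour of S3. How high is the barrier with each group? What charge does each end of the breaking bond carry at the transition state? Where does each step end?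

One convention serves throughout: unless something else is named, an energy here is an electronic energy at ωB97M-V/def2-TZVP on geometries from B3LYP-D3(BJ)/def2-SVP in the gas phase and a barrier is counted from the reactant at its lowest located minimum. From the ethoxy member to the propanoyl member the barrier in electronic energy above the reactant at its lowest located minimum at ωB97M-V/def2-TZVP//B3LYP-D3(BJ)/def2-SVP in the gas phase goes up by 6.1 kcal/mol, from 25.4 kcal/mol to 31.5 kcal/mol. Beside this stands a second pair: the barrier in electronic energy above the reactant at its lowest located minimum at B3LYP-D3(BJ)/def2-SVP in the gas phase for the ethoxy member, 16.4 kcal/mol, is lower than that for the propanoyl member, 23.8 kcal/mol.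

The next place to look is the saddle point of each member. By bond order is meant the Wiberg bond order in the IAO basis, by charge the IAO charge, at B3LYP-D3(BJ)/def2-SVP. On the position along the path, the transition state is late in both members. The varied group stands beside S3. The sulfur end of the breaking bond is the one to ask about next: what charge has it taken on in each member? In the calculation, the charge on S3 at the transition state of the ethoxy member, -0.15 e, is more negative than that at the transition state of the propanoyl member, -0.09 e. The carbon end of the bond is C2, across S3 from the varied group. At that atom, the charge on C2 at the transition state of the ethoxy member, 0.13 e, and that at the transition state of the propanoyl member, 0.13 e, are about the same. What remains is the end of the path, the open chain set against the ring. Here the reaction energy in electronic energy between the reactant and the product, each at its lowest located minimum at ωB97M-V/def2-TZVP//B3LYP-D3(BJ)/def2-SVP in the gas phase for the ethoxy member, 5.5 kcal/mol, is lower than that for the propanoyl member, 21.5 kcal/mol. Does the charge on S3 go along with the barrier here? In this pair the lower barrier in electronic energy above the reactant at its lowest located minimum at ωB97M-V/def2-TZVP//B3LYP-D3(BJ)/def2-SVP in the gas phase goes with the more negative charge on S3 at the transition state.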